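When `CCC[C@@H:9](C)[C:2](=O)[CH:3]=[N+:1]=[N-:5]` gives `CCC[C@@H](C)C=C=O` and `N#N`, what happens to the bonds along the way, and in what order?

Start with the bonds that have to be made and broken: C9-C3 forms, C9-C2 breaks and C3-N1 breaks. That makes one bond formed and two broken. Now read the labels in `CCC[C@@H:9](C)[C:2](=O)[CH:3]=[N+:1]=[N-:5]`. C2 is the carbonyl carbon, bonded to its oxygen, to C3 and to C9. C3 carries one hydrogen and is joined to the nitrogen pair, with a formal positive charge on N1 and a formal negative charge on N5. C9 carries a hydrogen, a methyl group and a propyl group.

Next read `CCC[C@@H:9](C)[CH:3]=[C:2]=O`. C3 has the same hydrogen and the same neighbour C2, and C9 now stands where N1 stood. C2 is left with only its oxygen and C3. C2-C3, a single bond as drawn in the reactant, rises to a double bond. The methyl and propyl groups are drawn unchanged on C9. The two nitrogen atoms leave as `[N:1]#[N:5]`, and N1-N5 is drawn double on the left and triple on the right.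

The step drawn here, read from left to right, is a Wolff rearrangement.

Three things are open now. How high is the barrier? Where on the path does the transition state lie? And do the bonds change together or one after the other?

To answer them, we follow the path from the reactant end to the product end, and for that we need our terms. The level is B3LYP-D3(BJ)/def2-SVP in the gas phase and the energies are given in electronic energy, unless something else is named; a barrier is counted from the minimum at the reactant end of the path. The bond orders are of Wiberg's kind, in the IAO basis.

Keep your eye on three distances: C9-C3, the bond that forms, and C9-C2 and C3-N1, the bonds that break. Watch C3, which has to give up N1 and take on C9: at 33% of the stretch of the path in which the bonds change the electronic energy at B3LYP-D3(BJ)/def2-SVP in the gas phase is 42.1 kcal/mol above the minimum at the reactant end of the path, with C9-C3 at 2.24 Å (bond order 0.17), C9-C2 at 1.61 Å (0.77), C3-N1 at 2.09 Å (0.27). On the position, the transition state comes at 33% of the stretch of the path in which the bonds change, and judged by how far the bond changes have come, the transition state is early.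

Now the height of the pass. The calculation finds a 42.1 kcal/mol barrier in electronic energy above the minimum at the reactant end of the path at B3LYP-D3(BJ)/def2-SVP in the gas phase. Right beside it stands a 33.8 kcal/mol barrier in electronic energy above the minimum at the reactant end of the path at ωB97M-V/def2-TZVP//B3LYP-D3(BJ)/def2-SVP in the gas phase.

Then the order of events. Compare the bond to nitrogen with each of the two carbon bonds at C9. Along the path C9-C3 lags behind C3-N1, and along the path C9-C2 lags behind C3-N1. The saddle point itself can be read the same way: at the transition state, C3-N1 is further along than C9-C3, and at the transition state, C9-C2 is less advanced than C3-N1.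

Does the path stop anywhere at an intermediate on the way? The path has a single stage.

Now move on along the stretch. The atom to watch is C9, which is shared by the bond that forms and one of the bonds that break: at 98% of the stretch of the path in which the bonds change the electronic energy at B3LYP-D3(BJ)/def2-SVP in the gas phase is 2.6 kcal/mol below the minimum at the reactant end of the path, with C9-C3 at 1.58 Å (bond order 0.88), C9-C2 at 2.17 Å (0.08), C3-N1 at 2.97 Å (0.00).

Mind you, the point at 98% of that stretch is not the path's end: its energy stands 20.6 kcal/mol above the minimum at the product end of the path. For the whole step, the calculation gives a -23.2 kcal/mol reaction energy in electronic energy between the minima at the two ends of the path at B3LYP-D3(BJ)/def2-SVP in the gas phase. For steps of this kind the more reliable ωB97M-V/def2-TZVP puts the reaction energy about 10 kcal/mol lower than B3LYP-D3(BJ)/def2-SVP does, which would make it about -33 kcal/mol for this step.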